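`COc1ccc(-c2ccc(-[c:3]3[n:4][s:2][c:9](=O)[o:5]3)o2)cc1`

The bonds to account for are C3-O5, S2-C9, C3-N4 and C9-O5, all on this drawing: `COc1ccc(-c2ccc(-[c:3]3[n:4][s:2][c:9](=O)[o:5]3)o2)cc1>>COc1ccc(-c2ccc([C:3]#[N+:4][S-:2])o2)cc1.O=[C:9]=[O:5]`. The step drawn here, read from left to right, is a loss of carbon dioxide from a 1,3,4-oxathiazol-2-one to a nitrile sulfide.

Note to self, walk the reactant from left to right. It has three rings in a row. A benzene ring carries a methoxy group and, para to that group, a furan ring. The furan is attached through one of the two carbons next to its oxygen, and the carbon on the other side of that oxygen carries C3. C3 belongs to the third ring, which has five members: C3, N4, S2, C9, O5, and back to C3. The neighbours of C3 are the furan carbon, N4 and O5. N4 lies between C3 and S2. S2 has two neighbours, N4 and C9. C9 bears a carbonyl oxygen outside the ring, an atom with no label, and its other ring neighbour is O5. O5 bridges C9 and C3. No atom of the reactant is drawn with a formal charge.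

Two bonds break: C3-O5 and S2-C9. Cutting the five-membered ring at those two places gives two fragments. One holds C3, N4 and S2 and stays attached to the furan ring. The other holds C9, O5 and the carbonyl oxygen. No bond forms between atoms that were apart in the reactant. C3-N4 rises to a triple bond, N4 now bears a formal plus charge, and S2, with N4 as its one neighbour, bears a formal minus charge. C9-O5 rises to a double bond, which gives C9 two double bonds to oxygen in carbon dioxide.

Both barriers count from the reactant at its lowest located minimum, at B3LYP-D3(BJ)/def2-SVP, with geometries and harmonic frequencies of that level, as an ideal gas at 298.15 K and 1 atm; in this class one molecule passes through the saddle point. The Gibbs free energy of activation is the electronic barrier plus the changes in zero-point energy and thermal enthalpy, plus the entropy term, which is minus the temperature times the change in entropy. In electronic energy 34.4 kcal/mol, in free energy 30.7 kcal/mol: this reaction's correction comes to -3.7 kcal/mol. The entropy term alone comes to -2.1 kcal/mol: a single molecule keeps its translation and nearly all its rotation on the way to the saddle point. 197 reactions of the class are counted: their median correction is -3.4 kcal/mol, and four of five run from -4.0 kcal/mol to -2.9 kcal/mol; here it lies inside that range. Taking 3.4 kcal/mol off the electronic barrier of each of these reactions gave the one in free energy to within 0.6 kcal/mol in at least four cases in five: the margin to keep. Here: 34.4 kcal/mol less 3.4 kcal/mol leaves 31.0 kcal/mol, against 30.7 kcal/mol computed: 0.3 kcal/mol apart, inside the margin. This step's electronic barrier is better taken from ωB97M-V/def2-TZVP, which on the same geometries gives 41.8 kcal/mol.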